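`CC(=O)/[CH:8]=[N+:5](/C)[O-:7].CC(=O)N(C)[CH:6]=[CH2:3]`

What happens, bond by bond, when these two molecules join, and how high is the barrier?

Let's start with the ring of five atoms in which the bonds change: C8, N5 and O7 come from one partner, C6 and C3 from the other. Here is the whole step as drawn: `CC(=O)/[CH:8]=[N+:5](/C)[O-:7].CC(=O)N(C)[CH:6]=[CH2:3]>>CC(=O)N(C)[C@@H:6]1[C@H:8](C(C)=O)[N:5](C)[O:7][CH2:3]1`. As drawn, from left to right, this step is a 1,3-dipolar cycloaddition of a nitrone to an alkene.

Now read the two reactants atom by atom. In `CC(=O)/[CH:8]=[N+:5](/C)[O-:7]`, C8 carries one hydrogen and a carbonyl group and is joined to N5 by a double bond. N5 carries a formal positive charge, a methyl group and O7, and O7 carries the formal negative charge. In `CC(=O)N(C)[CH:6]=[CH2:3]`, C6 and C3 are joined by a double bond. C3 is the methylene end, and C6 holds a hydrogen and a nitrogen, which in turn bears a methyl group and a carbonyl group.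

Compare that with the ring in `CC(=O)N(C)[C@@H:6]1[C@H:8](C(C)=O)[N:5](C)[O:7][CH2:3]1`. Walk round it: C8 is bonded to C6, C6 to C3, C3 to O7, O7 to N5, and N5 back to C8. Two bonds form, C8-C6 and O7-C3. C8-N5 drops to a single bond, and C6-C3 drops to a single bond. The methyl group stays on N5, the carbonyl group stays on C8, and the side-chain nitrogen stays on C6. The transition state in the calculation is exo and s-trans: the carbonyl group on C8, which takes no part in the reaction, has its oxygen on the side of its bond to C8 away from the double bond C8-N5.

Before we look at numbers, two conventions. The setting, unless another is named: electronic energy, B3LYP-D3(BJ)/def2-SVP, the gas phase, with a barrier measured from the complex of the two partners. By bond order is meant the Wiberg bond order in the IAO basis.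

The path has a single stage. Keep your eye on the pairs C8 with C6 and O7 with C3: at 49% of the stretch of the path in which the bonds change, the electronic energy at B3LYP-D3(BJ)/def2-SVP in the gas phase is 23.4 kcal/mol above the complex of the two partners, with C8-C6 at 2.28 Å (bond order 0.30), O7-C3 at 2.01 Å (0.39).

Where does the transition state lie? 56% of the stretch of the path in which the bonds change lies before the transition state. Judged by how far the bond changes have come at the transition state, 45% on average (under 40% early, over 60% late), the transition state is central; the per cent of the stretch says where it lies on the way, which is another measure.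

And how high is it? The calculation gives a barrier of 23.9 kcal/mol in electronic energy above the complex of the two partners at B3LYP-D3(BJ)/def2-SVP in the gas phase. Beside that stands a barrier of 26.1 kcal/mol in electronic energy above the complex of the two partners at ωB97M-V/def2-TZVP//B3LYP-D3(BJ)/def2-SVP in the gas phase.

Look once more at C8 with C6 and O7 with C3: at 74% of the stretch of the path in which the bonds change, the electronic energy at B3LYP-D3(BJ)/def2-SVP in the gas phase is 18.4 kcal/mol above the complex of the two partners, with C8-C6 at 2.01 Å (bond order 0.60), O7-C3 at 1.73 Å (0.73). The path goes on beyond the point at 74% of that stretch: the energy there is still 26.2 kcal/mol above the minimum at the product end of the path. The step comes out with a reaction energy of -7.8 kcal/mol in electronic energy between the minima at the two ends of the path at B3LYP-D3(BJ)/def2-SVP in the gas phase.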